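Student: Which bonds have to be made and broken to get from left to right in `Cl[C:5]([CH:9]=[C:1]=[O:8])=[O:10].FC(F)(F)[C:2]#[CH:3]>>FC(F)(F)[c:2]1[c:1](=[O:8])[cH:9][c:5](Cl)[o:10][cH:3]1`?

Tutor: O10-C3 and C1-C2 are the two bonds to make, while each bond drawn on the left stands on the right as well, some with a changed order. The step drawn here, read from left to right, is a [4+2] cycloaddition of an alpha-oxoketene with an alkyne to a 4H-pyran-4-one.

Take the left side one molecule at a time. The alpha-oxoketene `Cl[C:5]([CH:9]=[C:1]=[O:8])=[O:10]` is a chain of three carbons: C5 carries chlorine and the doubly bonded O10, C9 carries one hydrogen, and C1 is the ketene carbon, doubly bonded to both C9 and O8. The alkyne `FC(F)(F)[C:2]#[CH:3]` has its triple bond between C2, which carries the trifluoromethyl group, and C3, which carries one hydrogen.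

The product `[O:8]=[c:1]1[cH:9][c:5](Cl)[o:10][cH:3][c:2]1C(F)(F)F` is a six-membered ring holding one oxygen. The new bond O10-C3 joins the oxygen on C5 to the alkyne carbon with the hydrogen. The new bond C1-C2 joins the ketene carbon to the alkyne carbon with the trifluoromethyl group. O10-C5 drops to a single bond, C5-C9 rises to a double bond, and C9-C1 drops to a single bond. C3-C2 is a double bond on the product side. O8 is the ring's carbonyl oxygen on C1.

Both levels are run on one set of geometries, from B3LYP-D3(BJ)/def2-SVP; the energies are electronic, in the gas phase; each reaction energy is taken between the separate, relaxed molecules of the two sides. From B3LYP-D3(BJ)/def2-SVP to ωB97M-V/def2-TZVP this step's reaction energy goes from -54.7 kcal/mol to -50.1 kcal/mol, a shift of +4.6 kcal/mol. Over 277 counted steps of this class, the median shift is +6.0 kcal/mol and eight of ten fall between +4.5 kcal/mol and +7.2 kcal/mol; this step is among those counted and lies inside that span. For a further step of this class, the class's rule gives its reaction energy at ωB97M-V/def2-TZVP as the one at B3LYP-D3(BJ)/def2-SVP plus 6.0 kcal/mol; the margin is 1.5 kcal/mol (how far the span above reaches from its median); what the margin covers is the shift's spread among the counted steps, not the error of either level. On this step: -54.7 kcal/mol plus 6.0 kcal/mol gives -48.7 kcal/mol; the value computed at ωB97M-V/def2-TZVP is -50.1 kcal/mol; 1.4 kcal/mol apart, inside the margin.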